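The two reactions share one partner, the alkyne `[CH:8]#[C:6]SC`, where C6 bears a methylthio group and C8 bears a hydrogen. The other partner differs between them. The acetyl member is drawn as `C/[N+:9]([CH2-:4])=[CH:7]/[C:2](C)=O.CS[C:6]#[CH:8]>>CS[C:6]1=[CH:8][CH2:4][N:9](C)[C@@H:7]1[C:2](C)=O`, and the isopropyl member starts from `[CH2-:4]/[N+:9](C)=[CH:7]\C(C)C`. In each of these molecules N9 bears a methyl group, C4 is a bare methylene end, and C7 bears the group that varies. That group sits directly on an atom that gains a bond: C7-C6 forms at that carbon, and C4-C8 forms at the other end. The ring as drawn in the product holds five atoms, N9, C4, C8, C6 and C7.

What should a change at C7 do? The forecaster reasoned that an acetyl group would conjugate with the ylide and lower its empty orbital. It expected C7 to become distinctly electrophilic (probably a mistake, since the acetyl group makes C7 enolate-like and leaves C4 the more electrophilic end) and the interaction with the sulfur-fed alkyne to grow stronger. The forecaster expected an isopropyl group to offer no such help and to hinder the approach of C7 to the substituted end of the alkyne. The forecaster concluded that the acetyl member would have the lower barrier. It guessed the size of the gap as well.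

Unless something else is named, barriers are counted from the separated molecules and given in electronic energy, in the gas phase, at ωB97M-V/def2-TZVP//B3LYP-D3(BJ)/def2-SVP. The blind forecast that the acetyl member would have the lower barrier does not hold: the barrier in electronic energy above the separated molecules at ωB97M-V/def2-TZVP//B3LYP-D3(BJ)/def2-SVP in the gas phase for the acetyl member, 3.1 kcal/mol, is higher than that for the isopropyl member, -3.4 kcal/mol. On the size of the separation, the blind forecast of 3.0 kcal/mol for the gap by which the acetyl member would lie below the other, both barriers taken in electronic energy above the separated molecules at ωB97M-V/def2-TZVP//B3LYP-D3(BJ)/def2-SVP in the gas phase, came out 9.5 kcal/mol too large. Read from the acetyl member to the isopropyl member, the barrier in electronic energy above the separated molecules at ωB97M-V/def2-TZVP//B3LYP-D3(BJ)/def2-SVP in the gas phase of the isopropyl member lies 6.5 kcal/mol below that of the acetyl member.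

Turning to the transition states of the two members, the bond orders are of Wiberg's kind, in the IAO basis and the charges are IAO charges, at B3LYP-D3(BJ)/def2-SVP. How far have C7-C6 and C4-C8 come at this point? In the calculation, the mean share of their change in bond order that the two forming bonds have made at the transition state of the acetyl member, 22%, is larger than that at the transition state of the isopropyl member, 15%, and the transition state is early in both members. How evenly do the two new bonds share that change? The synchronicity at the transition state of the acetyl member, 0.72, is smaller than that at the transition state of the isopropyl member, 0.81.

Where does each step end? Each path closes in the ring drawn above, and the reaction energy in electronic energy between the separate, relaxed molecules of the two sides at ωB97M-V/def2-TZVP//B3LYP-D3(BJ)/def2-SVP in the gas phase for the acetyl member, -73.0 kcal/mol, is higher than that for the isopropyl member, -89.7 kcal/mol.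

What charge sits on the reacting atoms? Start at the carbon that carries the varied group, where the charge on C7 at the transition state of the isopropyl member, -0.14 e, is more positive than that at the transition state of the acetyl member, -0.20 e. C7 bonds to C6 in this step, and the charge on C6 at the transition state of the isopropyl member, -0.26 e, is more negative than that at the transition state of the acetyl member, -0.23 e. At the terminal carbon of the alkyne, the charge on C8 at the transition state of the acetyl member, -0.27 e, and that at the transition state of the isopropyl member, -0.27 e, are about the same. That leaves the methylene end: the charge on C4 at the transition state of the acetyl member, -0.20 e, is more positive than that at the transition state of the isopropyl member, -0.32 e.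

Does the charge on C4 go along with the barrier here?

In this pair the lower barrier in electronic energy above the separated molecules at ωB97M-V/def2-TZVP//B3LYP-D3(BJ)/def2-SVP in the gas phase goes with the more negative charge on C4 at the transition state.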